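Start at the atoms that react. In the ketene `CO[C:7](C)=[C:3]=O`, C7 bears a methoxy group and a methyl group and is double-bonded to C3. C3 is the central ketene carbon, with a second double bond to an unlabelled oxygen. In the aldehyde `FC[CH:6]=[O:2]`, C6 bears one hydrogen and a fluoromethyl group and is double-bonded to O2. The fluorine is on the carbon next to C6, and C6 itself has none. The product is `CO[C@:7]1(C)[C:3](=O)[O:2][C@@H:6]1CF`. The step drawn here, read from left to right, is a [2+2] cycloaddition of a ketene with a carbonyl compound to a beta-lactone.

Now the bookkeeping, atom by atom. Two bonds form: C7-C6, joining the substituted ketene end to the aldehyde carbon, and C3-O2, joining the central ketene carbon to the aldehyde oxygen. C7-C3 drops to a single bond, and C6-O2 drops to a single bond. Nothing is marked as breaking: each of those two pairs of atoms stays bonded in the product. The oxygen that came with the ketene stays double-bonded to C3 and is the carbonyl oxygen of the lactone. O2 becomes the ring oxygen, bonded to C3 and C6.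

The product has a four-membered ring, running C7, C3, O2, C6 and back to C7. Two of those ring atoms, C7 and C3, come from the ketene, and the other two, C6 and O2, from the aldehyde. Reading round the ring: C7 has four single bonds, to the methoxy oxygen, the methyl carbon, C3 and C6. C6 is bonded to O2, C7, the fluoromethyl carbon and its hydrogen. C3 is bonded to C7, O2 and the carbonyl oxygen. So the methoxy and methyl groups end up on the ring carbon next to the carbonyl, and the fluoromethyl group on the ring carbon bonded to the ring oxygen. C7 and C6 are neighbouring stereocentres in the product, and the drawn structure specifies the configuration of each. The reactants as drawn have no stereocentre. The methoxy, methyl and fluoromethyl groups are carried along with their own bonds unchanged as drawn.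

A bond's progress is the share made of its change in Wiberg bond order from end to end of the path; the energies, electronic, in the gas phase, at B3LYP-D3(BJ)/def2-SVP, count from the complex of the two partners. The step has a barrier of 20.5 kcal/mol and a reaction energy of -37.0 kcal/mol. The saddle point in numbers: C7-C6 2.55 Å (bond order 0.25) and C3-O2 1.64 Å (bond order 0.57). At the saddle point the two forming bonds have come 40% of their way on the mean; its class, 342 steps computed alike, has a median of 34%, with eight of ten from 29% to 41%: this step lies at the upper edge of that span, within a point of its end. Up to a reaction energy of -30.7 kcal/mol, their median, these steps make up the more downhill half, with saddle points at a median of 32%; the other half at 36%: 4 points apart, the more downhill half the less far along, but step by step the tie is weak (a correlation of +0.33 between reaction energy and progress; under +0.50): in this class the two halves do not part clearly; this step is of the more downhill half. Three classes, computed alike and ordered by their median reaction energies, each with that median and, behind it, the median of how far the bonds have come at its saddle points: a 1,3-dipolar cycloaddition of an azomethine imine to an alkene, 120 steps: -37.5 kcal/mol, 31%; this step's class, 342 steps: -30.7 kcal/mol, 34%; a [1,7]-sigmatropic hydrogen shift, 67 steps: -3.7 kcal/mol, 49%. On a next step of this step's class allow for 7 points to either side of the class's median: eight of ten or more of its steps lie within that.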